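Start with the bonds that must be made and broken in `CO[C:3](=[S:6])[O:4][c:5]1ccc(Br)cc1>>CO[C:3]([S:6][c:5]1ccc(Br)cc1)=[O:4]`: C5-S6 forms and C5-O4 breaks. The step drawn here, read from left to right, is a 1,3 shift of an aryl group from oxygen to sulfur in O-aryl thiono compounds. Now read the drawing atom by atom. C5 is the ring carbon that holds O4 on the left and S6 on the right, and the bromine stands on the ring position opposite C5. C3 carries the methoxy group on both sides of the arrow, and it stays bonded to both O4 and S6. On the left C3 is double-bonded to S6 and single-bonded to O4. On the right, O4-C3 rises to a double bond and C3-S6 drops to a single bond. So the ring leaves one end of a three-atom unit, O4, C3 and S6, and arrives at the other end. Nothing else in the molecule changes its connections.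

Several things stay open from the drawing alone. How far is C5 from O4 and from S6 at the transition state? How strongly is C5 held by each partner there? What has become of the bonds at C3 by that point? What do the charges on O4 and S6 do? How much does the move cost, and where does it end?

Distances come first, with the two drawn bonds as references. The ends of the path supply those references: a C5-O4 distance of 1.39 Å at the reactant end of the path and a C5-S6 distance of 1.78 Å at the product end of the path. Between the two ends, the optimised structure is a saddle point with a single imaginary frequency of 587i cm-1, and it has 2.30 Å for C5-S6 and 1.84 Å for C5-O4 at the transition state.

Distances alone leave the bonding open. By bond order is meant the Wiberg bond order in the IAO basis, by charge the IAO charge, at B3LYP-D3(BJ)/def2-SVP. At the saddle point, C5 is held by C5-S6 with a bond order of 0.53 at the transition state and C5-O4 with a bond order of 0.44. Set against the two ends of the path, C5-S6 stands at 51% of its change in bond order, and C5-O4 stands at 54% of its change in bond order. The two forming and breaking bonds have made 53% of their change in bond order on average, and this is a central transition state. Around C3, the saddle point has O4-C3 with a bond order of 1.39 at the transition state and C3-S6 with a bond order of 1.29.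

Next come the charges on the two end atoms of the unit. O4 carries a charge of -0.31 e on O4 at the reactant end of the path, then a charge of -0.40 e on O4 at the transition state. S6 carries a charge of -0.18 e on S6 at the reactant end of the path, then a charge of -0.05 e on S6 at the transition state.

Does the move pause anywhere along the way? Along the path the bonds change in one stage.

That leaves the cost, the figure a synthetic chemist looks for. The setting, unless another is named: enthalpy, PBE0-D3(BJ)/def2-SVP//B3LYP-D3(BJ)/def2-SVP, the gas phase, with a barrier measured from the reactant at its lowest located minimum. For this shift, the calculation gives a barrier that comes to 42.9 kcal/mol above the reactant at its lowest located minimum, in enthalpy at PBE0-D3(BJ)/def2-SVP//B3LYP-D3(BJ)/def2-SVP in the gas phase. The step ends with a -13.6 kcal/mol reaction energy between the reactant and the product, each at its lowest located minimum, in enthalpy at PBE0-D3(BJ)/def2-SVP//B3LYP-D3(BJ)/def2-SVP in the gas phase.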